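Student: Here is a step, `C[C@@H:3]([OH:9])[CH:6](N)[C@@H:2](C)O>>C[C@@H:3]([C@H:6](N)[OH:9])[C@@H:2](C)O`. How do I work out what it does, and how high its barrier is?

Tutor: Start with what is drawn. C3 carries a methyl group and the hydroxyl oxygen O9. C6, its neighbour, carries an amino group. C2, on the other side of C6, carries a methyl group and a second hydroxyl group. Now compare the two sides. C3-C2 forms. C6-O9 forms. C6-C2 breaks. C3-O9 breaks. The C3-C6 bond stands on both sides, so O9 and C2 trade places across it. The methyl group on C3 stays where it is, and so does the amino group on C6. At the transition state the reacting atoms form a ring of four atoms.

Here is what a blind forecast expected from the structures. The forecaster reasoned that this neutral molecule would have no acid or base to help it. The forecaster pictured both migrating groups bridging the C3-C6 bond at once. It judged that arrangement electronically poor and expected a very high barrier. The forecaster reasoned that the lone pairs on O9 would let it bridge two carbons easily. It expected C6-O9 to change before C3-C2. The forecaster thought that C2 would get little help from its methyl and hydroxyl groups. The path should then run in two stages, with oxygen bridging first and carbon migration second. The forecaster reasoned that the bonds would be partly made and partly broken at the saddle point, so it expected a central transition state.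

Now the calculation. Barriers are counted from the minimum at the reactant end of the path; unless something else is named they are given in electronic energy, in the gas phase, at B3LYP-D3(BJ)/def2-SVP. By bond order is meant the Wiberg bond order in the IAO basis, by charge the IAO charge.

Keep your eye on C3, C6, C2 and O9: at 2% of the stretch of the path in which the bonds change the electronic energy at B3LYP-D3(BJ)/def2-SVP in the gas phase is 33.1 kcal/mol above the minimum at the reactant end of the path, with C3-C2 at 2.68 Å (bond order 0.01), C6-O9 at 2.44 Å (0.03), C6-C2 at 1.97 Å (0.78), C3-O9 at 1.45 Å (0.94).

Where does the transition state lie? The transition state comes at 50% of the stretch of the path in which the bonds change.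

How far have the bonds come by then? The blind forecast that the transition state would be central holds: judged by how far the bond changes have come at the transition state, 49% on average (under 40% early, over 60% late), the transition state is central; the per cent of the stretch says where it lies on the way, which is another measure.

Its height is the next thing to ask. The calculation gives a barrier in electronic energy above the minimum at the reactant end of the path at ωB97M-V/def2-TZVP//B3LYP-D3(BJ)/def2-SVP in the gas phase that comes to 98.8 kcal/mol. Beside that stands a barrier in electronic energy above the minimum at the reactant end of the path at B3LYP-D3(BJ)/def2-SVP in the gas phase that comes to 92.9 kcal/mol. The blind forecast of 58.0 kcal/mol for the barrier in electronic energy above the minimum at the reactant end of the path at B3LYP-D3(BJ)/def2-SVP in the gas phase came out 34.9 kcal/mol too low.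

Do the bonds change together or one after the other? Along the path C3-C2 lags behind C6-C2, and along the path C6-O9 lags behind C3-O9. As for the shape of the path, the blind forecast that the path would run in two stages does not hold: along the path the bonds change in one stage. The forecast that C6-O9 would change before C3-C2 along the path has the numbers leaning against it: past the transition state they put C3-C2 ahead, though not by enough on every measure for a firm call.

Now look at C3-C2 and C6-O9: at 74% of the stretch of the path in which the bonds change the electronic energy at B3LYP-D3(BJ)/def2-SVP in the gas phase is 62.8 kcal/mol above the minimum at the reactant end of the path, with C3-C2 at 1.90 Å (bond order 0.78), C6-O9 at 2.08 Å (0.53), C6-C2 at 2.50 Å (0.02), C3-O9 at 2.31 Å (0.03). The point at 74% of that stretch is not the path's end: its energy stands 68.3 kcal/mol above the minimum at the product end of the path. The calculation finds a -5.5 kcal/mol reaction energy in electronic energy between the minima at the two ends of the path at B3LYP-D3(BJ)/def2-SVP in the gas phase.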